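What does this step do to its atoms, and what barrier does it have in each of two kinds of calculation?

Let us start with the groups that the drawing shows: `N[C:3](=O)[O:1][CH2:5][O:7]CO>>[O:1]=[CH2:5].N[C:3](=O)[O:7]CO`. What is called its class here: steps of two public data sets, computed anew, whose bonds form, break and change in order between the same elements and in the same pattern as this one's. C3 is a carbonyl carbon. It carries an amino group, its doubly bonded oxygen and O1, so the reactant `N[C:3](=O)[O:1][CH2:5][O:7]CO` is a carbamate. O1 links C3 to C5, a methylene carbon with two hydrogens, and C5 carries O7 as its second oxygen. O7 in turn bears a hydroxymethyl group, so the chain beyond C3 holds two methylene carbons, each with an oxygen on both sides. Neither O1 nor O7 carries a hydrogen.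

Now the bonds. Four of them change, all among C3, O1, C5 and O7. C3-O1 breaks. C5-O7 breaks. C3-O7 forms. C5-O1 rises to a double bond. No bond to the nitrogen, to the carbonyl oxygen of C3 or to the terminal hydroxyl group changes in this step, and no hydrogen changes its place. At the saddle point the reacting atoms form a ring of four atoms.

Two molecules come out of this. C5 and O1 leave as formaldehyde, `[CH2:5]=[O:1]`, with O1 now the carbonyl oxygen on C5. C3 keeps its amino group and its carbonyl oxygen and now holds O7, which makes the second product, `N[C:3](=O)[O:7]CO`, a carbamate with the hydroxymethyl group on O7.

Electronic energies in the gas phase, barriers from the minimum at the reactant end of the path; both levels on geometries from B3LYP-D3(BJ)/def2-SVP. This step's barrier is 64.1 kcal/mol at B3LYP/def2-SVP and 62.2 kcal/mol at B3LYP-D3(BJ)/def2-SVP: it moves by -1.9 kcal/mol. That move has a median of -0.7 kcal/mol in its class (112 steps computed alike) and runs from -1.5 kcal/mol to -0.1 kcal/mol in eight of ten: this step lies under the lower end of that span. A next step of this class computed alike: its barrier at B3LYP/def2-SVP plus the class's median, give or take 0.8 kcal/mol, is what to expect at B3LYP-D3(BJ)/def2-SVP: it held in eight of ten or more of these steps. This step's own sum, 63.4 kcal/mol, misses its barrier at B3LYP-D3(BJ)/def2-SVP by 1.2 kcal/mol: more than the allowance; with nothing added the two barriers lie 1.9 kcal/mol apart; this step is itself among the 112 steps counted.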